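In `COC(=O)[C:3]1=[C:8](C(=O)OC)[C@H:1]2CC[C@@H:2]1[C:9]2=[O:7]>>COC(=O)[C:3]1=[CH:2]CC[CH:1]=[C:8]1C(=O)OC.[C-:9]#[O+:7]`, the carbonyl carbon C9 stands as a one-atom bridge between C1 and C2, and each of these two ring carbons carries one hydrogen. Next to them lie C8 and C3, joined by a double bond, and each of that pair bears a methyl ester group. A two-carbon chain of methylene groups links C1 and C2 on the other side.

The step drawn here, read from left to right, is a cheletropic loss of carbon monoxide from a cyclic ketone to a diene.

Which bonds have to change? C1-C9 and C2-C9 break, and C9 leaves with O7 as carbon monoxide. In the drawn product, C1-C8 rises to a double bond and C3-C2 rises to a double bond, while C8-C3 drops to a single bond and C9-O7 rises to a triple bond.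

Do the two breaking bonds go in turn or at once, and how long are they at the transition state? The optimised reactant has C1-C9 at 1.55 Å at the reactant end of the path and C2-C9 at 1.55 Å. The saddle point, with a single imaginary frequency of 463i cm-1, has 2.10 Å for C1-C9 and 2.11 Å for C2-C9 at the transition state. Along the path C2-C9 and C1-C9 change together, and the path has a single stage.

How far has the change gone at that point? In what comes next, charges are IAO charges and bond orders are Wiberg bond orders in the IAO basis, at B3LYP-D3(BJ)/def2-SVP. On average the two breaking bonds stand at 57% of their change in bond order at the transition state, and the structure has a synchronicity of 0.99 at the transition state. This is a central transition state.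

What of the ring bonds between these atoms? The same structure has a C1-C8 bond order of 1.35 at the transition state, a C3-C2 bond order of 1.37 and a C8-C3 bond order of 1.32.

And the departing carbon, what happens to its charge? The calculation places a charge of 0.40 e on C9 at the reactant end of the path, then a charge of 0.21 e on C9 at the transition state.

How high is the climb to this point? Here the level is ωB97M-V/def2-TZVP//B3LYP-D3(BJ)/def2-SVP in the gas phase, energies are told in electronic energy and a barrier is measured from the minimum at the reactant end of the path, save where something else is named. The computed climb is a barrier of 35.4 kcal/mol at ωB97M-V/def2-TZVP//B3LYP-D3(BJ)/def2-SVP in the gas phase, in electronic energy, above the minimum at the reactant end of the path.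

Where does the step end? The path closes with a 2.0 kcal/mol reaction energy at ωB97M-V/def2-TZVP//B3LYP-D3(BJ)/def2-SVP in the gas phase, in electronic energy, between the minima at the two ends of the path.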